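In `FC(F)(F)c1ccc(S[C:2]([O:3][CH2:1][CH:4]=[CH2:5])=[S:9])cc1>>FC(F)(F)c1ccc(S[C:2](=[O:3])[S:9][CH2:5][CH:4]=[CH2:1])cc1`, the bond to be made is S9-C5 and the bond to be broken is O3-C1. As drawn, from left to right, this step is a concerted [3,3] rearrangement of an O-allylic thiono compound to the S-allylic thiolo compound. The reactant `[CH2:5]=[CH:4][CH2:1][O:3][C:2](=[S:9])Sc1ccc(C(F)(F)F)cc1` is built around C2, a carbon atom with three neighbours: S9, joined to it by a double bond; O3, joined by a single bond; and a further sulfur atom, also joined by a single bond. That further sulfur atom carries a benzene ring, and the ring bears a trifluoromethyl group para to the sulfur. O3 carries an allyl group, in which C1 is the methylene carbon bonded to O3, C4 is the methine carbon, and C5 is the terminal methylene carbon, joined to C4 by a double bond. The chain of reacting atoms runs from S9 through C2, O3, C1 and C4 to C5. At the saddle point the reacting atoms form a ring of six atoms, with the shape of a boat. In the product, S9 bears the new bond to C5, C2-O3 rises to a double bond, S9-C2 drops to a single bond, C1-C4 rises to a double bond and C4-C5 drops to a single bond. C2 now bears a carbonyl oxygen, O3, and two sulfur atoms, and C1 is the terminal methylene carbon of the allyl group on S9. Gas phase, electronic energies, barriers from the reactant at its lowest located minimum; the geometries come from B3LYP-D3(BJ)/def2-SVP. The barrier of this step: 26.4 kcal/mol at B3LYP-D3(BJ)/def2-SVP; 31.2 kcal/mol at ωB97M-V/def2-TZVP; the move, +4.8 kcal/mol. Among the 201 steps of its class computed alike the median move is +5.1 kcal/mol; between +4.1 kcal/mol and +5.8 kcal/mol lie eight of ten: this step lies inside that span. For a next step computed alike expect the barrier at ωB97M-V/def2-TZVP within 1.0 kcal/mol of its barrier at B3LYP-D3(BJ)/def2-SVP plus the class's median: of the steps counted, eight of ten or more bear that out. Taken as it is, this step's barrier at B3LYP-D3(BJ)/def2-SVP misses the one at ωB97M-V/def2-TZVP by 4.8 kcal/mol; with the median added it reads 31.5 kcal/mol and misses by 0.3 kcal/mol: within the allowance. This step belongs to the 201 steps counted.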